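`Fc1ccc([C+]([CH:4]=[CH2:9])[CH:8]=[CH2:5])cc1>>Fc1ccc(C2=[CH:8][CH2:5][CH2:9][CH+:4]2)cc1`

`Fc1c(F)c(F)c([C+]([CH:4]=[CH2:9])[CH:8]=[CH2:5])c(F)c1F>>Fc1c(F)c(F)c(C2=[CH:8][CH2:5][CH2:9][CH+:4]2)c(F)c1F`

Read from left to right, both reactions drawn here are of one class: each is a 4 pi electrocyclic ring closure of a pentadienyl cation.

The same chain of five carbons reacts in the 4-fluorophenyl member and in the pentafluorophenyl member. Each reactant is a cation with its formal positive charge drawn on a central carbon, and that carbon carries an aryl ring and two vinyl groups. One vinyl group consists of C4 and its terminal methylene carbon C9, the other of C8 and its terminal methylene carbon C5. In both members one new bond forms, C9-C5, between these two chain ends, and no bond breaks outright. C9-C4 drops to a single bond, and C8-C5 drops to a single bond. The chain thereby closes to a ring of five carbons: the central carbon, C8, C5, C9 and C4. Each product is an aryl-substituted cyclopentenyl cation, drawn with a double bond from the central carbon to C8 and with the formal positive charge on C4, while C5 and C9 are methylene carbons of the ring.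

The one changed group is the aryl ring. In the 4-fluorophenyl member it bears a single fluorine, opposite the carbon of attachment; in the pentafluorophenyl member all five remaining ring carbons bear fluorine. This ring sits on the central carbon, which is next to C4 and C8 and two bonds away from each end of the new bond C9-C5.

For either member a barrier is the height above the reactant at its lowest located minimum; the energies at both levels rest on the geometries optimised at B3LYP-D3(BJ)/def2-SVP; a gap is called only where it is larger than 1.0 kcal/mol; the barriers are given in electronic energy, in the gas phase.

At M06-2X/def2-TZVP one finds a barrier of 13.3 kcal/mol for the 4-fluorophenyl member and of 7.8 kcal/mol for the pentafluorophenyl member: the pentafluorophenyl member has the lower barrier, by 5.5 kcal/mol.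

The 4-fluorophenyl member comes to a barrier of 12.4 kcal/mol at ωB97M-V/def2-TZVP, the pentafluorophenyl member to one of 7.0 kcal/mol; between the two lies a gap of 5.4 kcal/mol, the pentafluorophenyl member being the lower.

With the change of level the 4-fluorophenyl member's barrier moves by -0.9 kcal/mol and the pentafluorophenyl member's by -0.8 kcal/mol; with its sign, as the pentafluorophenyl member's barrier less the 4-fluorophenyl member's, the gap reads -5.5 kcal/mol and then -5.4 kcal/mol: a move of 0.1 kcal/mol.

Over 72 counted pairs, made of 38 reactions of this class, a gap moves by 0.2 kcal/mol in the median where a barrier moves by 0.9 kcal/mol (sizes alone), and by 0.4 kcal/mol or less in eight pairs of ten; of the 63 pairs whose gap is called at M06-2X/def2-TZVP, the order at ωB97M-V/def2-TZVP is the same in 61, the reverse in none and too close to call in 2; the class's count takes in this pair too.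

Should a further pair of this class come up, carry the gap over from M06-2X/def2-TZVP to ωB97M-V/def2-TZVP unchanged and allow 0.4 kcal/mol, which covers eight cases of ten; a single barrier is another matter: its median move, 0.9 kcal/mol, is at least twice the gap's, 0.2 kcal/mol; these numbers leave aside how near either level comes to the truth.

The gap of this pair moves by 0.1 kcal/mol, which lies within the 0.4 kcal/mol that covers eight cases of ten; the pair's order holds: the pentafluorophenyl member has the lower barrier at M06-2X/def2-TZVP and at ωB97M-V/def2-TZVP.

How often such an estimate holds was counted on some computed cases of the class; for further cases it may hold less often.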